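Before any energy is quoted, what do the drawn structures say? In `C[CH:4]=[N+:9]=[N-:5]` the carbon C4 bears a methyl group and one hydrogen, and it is joined to N9, which carries the formal positive charge; the end nitrogen N5 carries the formal negative charge. In `CC(=O)O[CH:7]=[C:2](C)C` the alkene carbon C7 bears the acetoxy oxygen and one hydrogen, while C2 bears two methyl groups. The product `CC(=O)O[C@@H:7]1[N:5]=[N:9][C@H:4](C)[C:2]1(C)C` is a ring of five atoms as drawn. To reach it, C4-C2 forms and N5-C7 forms. C2-C7 drops to a single bond, and C4-N9 drops to a single bond as well. At the saddle point the reacting atoms form a ring of five atoms.

What has to be fixed before a barrier means anything? The convention comes in one sentence: what follows is electronic energy at B3LYP-D3(BJ)/def2-SVP in the gas phase wherever nothing else is named, with each barrier counted from the separated molecules. The saddle point and the minima on both sides were optimised at that level, and every other level is a single point on those geometries.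

How high is the climb at the geometry's own level? The search for the saddle point ends with a 15.8 kcal/mol barrier in electronic energy above the separated molecules at B3LYP-D3(BJ)/def2-SVP in the gas phase. What lies on the product side? There stands a -32.2 kcal/mol reaction energy in electronic energy between the separate, relaxed molecules of the two sides at B3LYP-D3(BJ)/def2-SVP in the gas phase.

What does the next name in the series give? On the same geometries it yields a 26.7 kcal/mol barrier in electronic energy above the separated molecules at B3LYP/def2-SVP//B3LYP-D3(BJ)/def2-SVP in the gas phase. As for the shift, set against B3LYP-D3(BJ)/def2-SVP, B3LYP/def2-SVP//B3LYP-D3(BJ)/def2-SVP raises the barrier, counted from the separated molecules, by 10.9 kcal/mol, both in electronic energy in the gas phase. Its companion is a -23.0 kcal/mol reaction energy in electronic energy between the separate, relaxed molecules of the two sides at B3LYP/def2-SVP//B3LYP-D3(BJ)/def2-SVP in the gas phase.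

And the other level with this basis set? Here, set against B3LYP-D3(BJ)/def2-SVP, PBE0-D3(BJ)/def2-SVP//B3LYP-D3(BJ)/def2-SVP moves the barrier, counted from the separated molecules, by 0.3 kcal/mol, which counts as about the same, both in electronic energy in the gas phase.

Next come two levels that share a name and differ in basis set. One yields a 16.9 kcal/mol barrier in electronic energy above the separated molecules at M06-2X/6-31G(d)//B3LYP-D3(BJ)/def2-SVP in the gas phase. In comparison, set against B3LYP-D3(BJ)/def2-SVP, M06-2X/6-31G(d)//B3LYP-D3(BJ)/def2-SVP raises the barrier, counted from the separated molecules, by 1.1 kcal/mol, both in electronic energy in the gas phase. The other yields a 21.2 kcal/mol barrier in electronic energy above the separated molecules at M06-2X/def2-TZVP//B3LYP-D3(BJ)/def2-SVP in the gas phase. For this one, set against B3LYP-D3(BJ)/def2-SVP, M06-2X/def2-TZVP//B3LYP-D3(BJ)/def2-SVP raises the barrier, counted from the separated molecules, by 5.4 kcal/mol, both in electronic energy in the gas phase.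

What remains to be asked? One further level, for which the calculation finds a 19.8 kcal/mol barrier in electronic energy above the separated molecules at ωB97M-V/def2-TZVP//B3LYP-D3(BJ)/def2-SVP in the gas phase. Finally, set against B3LYP-D3(BJ)/def2-SVP, ωB97M-V/def2-TZVP//B3LYP-D3(BJ)/def2-SVP raises the barrier, counted from the separated molecules, by 4.0 kcal/mol, both in electronic energy in the gas phase. Outside that comparison, ωB97M-V/def2-TZVP, which benchmarks usually find more accurate, gives this step a reaction energy of -40.1 kcal/mol on the same geometries.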